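Student: When people quote "the barrier" for a step like this one, which number do they mean, given that I keep seeing several?

Tutor: The bonds that have to break in `O=[C:8]1[C@H:5]2[CH:4]=[C:1](c3ccccc3)[C@@H:7]([O:2]1)[CH:6]=[C:3]2CO>>O=[C:8]=[O:2].OC[c:3]1[cH:5][cH:4][c:1](-c2ccccc2)[cH:7][cH:6]1` are two, C5-C8 and C7-O2, and no bond forms between atoms that start apart. Read the left side slowly. A six-membered carbon ring runs through C5, C4, C1, C7, C6 and C3, with double bonds at C4-C1 and C3-C6; C1 carries the phenyl group and C3 the hydroxymethyl group. The bridge of C8 and O2 spans that ring from C5 to C7, and C8 also carries a carbonyl oxygen. Once both bonds are gone, the bridge leaves as carbon dioxide, where O2-C8 rises to a double bond, and the six ring carbons remain as the substituted benzene ring on the right.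

As drawn, from left to right, this step is a retro-Diels-Alder loss of carbon dioxide from the bicyclic adduct of a 2-pyrone and an alkyne.

Now the questions. How high is the saddle point between those two ends? Does its height stay put when the kind of energy changes? And where does the step land?

Every answer needs a common frame. Barriers are counted from the reactant at its lowest located minimum; unless something else is named they are given in electronic energy, in the gas phase, at ωB97M-V/def2-TZVP//B3LYP-D3(BJ)/def2-SVP. Within that frame, the saddle point carries a 19.3 kcal/mol barrier in electronic energy above the reactant at its lowest located minimum at ωB97M-V/def2-TZVP//B3LYP-D3(BJ)/def2-SVP in the gas phase.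

Now take one kind of energy at a time, keeping the same saddle point and the same reactant throughout. Zero-point energy comes first, and with it the calculation has a 17.8 kcal/mol barrier in electronic energy with zero-point energy above the reactant at its lowest located minimum at ωB97M-V/def2-TZVP//B3LYP-D3(BJ)/def2-SVP in the gas phase.

The enthalpy of activation is the heat content of the saddle point minus that of the reactant, each taken with its vibrational, rotational and translational energy at the chosen temperature and constant pressure. For this step, the value is a 17.8 kcal/mol barrier in enthalpy above the reactant at its lowest located minimum at ωB97M-V/def2-TZVP//B3LYP-D3(BJ)/def2-SVP in the gas phase.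

Free energy follows, and its harmonic form brings a 17.9 kcal/mol barrier in free energy (harmonic, 1 atm) above the reactant at its lowest located minimum at ωB97M-V/def2-TZVP//B3LYP-D3(BJ)/def2-SVP in the gas phase. The low modes are the next choice, and treating them after Grimme brings a 17.9 kcal/mol barrier in free energy (low modes after Grimme, 1 atm) above the reactant at its lowest located minimum at ωB97M-V/def2-TZVP//B3LYP-D3(BJ)/def2-SVP in the gas phase.

The standard state is the remaining choice. Switching it in the harmonic form brings a 17.9 kcal/mol barrier in free energy (harmonic, 1 M) above the reactant at its lowest located minimum at ωB97M-V/def2-TZVP//B3LYP-D3(BJ)/def2-SVP in the gas phase. Switching it in the Grimme form brings a 17.9 kcal/mol barrier in free energy (low modes after Grimme, 1 M) above the reactant at its lowest located minimum at ωB97M-V/def2-TZVP//B3LYP-D3(BJ)/def2-SVP in the gas phase.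

Every one of these numbers describes this one saddle point, so a quoted barrier needs its kind of energy named beside it.

That leaves the far end of the step. The path closes with a reaction energy of -47.0 kcal/mol in electronic energy between the minima at the two ends of the path at ωB97M-V/def2-TZVP//B3LYP-D3(BJ)/def2-SVP in the gas phase. The geometry method assigns a reaction energy of -52.9 kcal/mol in electronic energy between the minima at the two ends of the path at B3LYP-D3(BJ)/def2-SVP in the gas phase.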